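The bonds to be made and broken are read from the labelled reaction `[Cl:3][C:2][Cl:9].N#CC[C:7]#[CH:6]>>N#CC[C:7]1=[CH:6][C@@:2]1([Cl:3])[Cl:9]`: C2-C6 and C2-C7 form, and C6-C7 goes from a triple bond to a double bond.

The step drawn here, read from left to right, is an addition of a singlet carbene to an alkyne (a cyclopropene forms).

Nothing in the drawn structures is marked as a bond that breaks. Cl3-C2 and C2-Cl9 are drawn as single bonds on both sides of the arrow, and the drawing assigns them no change.

One reactant, `[Cl:3][C:2][Cl:9]`, is dichlorocarbene. Its carbon, C2, is bonded to two atoms, the chlorine atoms Cl3 and Cl9, and carries no hydrogen. The other reactant, `[CH:6]#[C:7]CC#N`, is a terminal alkyne bearing a cyano group on a one-carbon link. C6 is the terminal alkyne carbon and bears one hydrogen. C7 is the internal alkyne carbon and bears a methylene group, and that methylene group bears the cyano group. The two alkyne carbons are therefore different: the hydrogen sits on C6, while the cyanomethyl chain sits on C7. The cyano group stands one carbon away from C7 and two carbons away from C6, and it has no bond to either reacting atom.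

The product, `N#CC[C:7]1=[CH:6][C:2]1([Cl:3])[Cl:9]`, is a cyclopropene. Its three-membered ring is made up of C2, C6 and C7. C2 has become a ring carbon with four neighbours: Cl3, Cl9, C6 and C7. Both chlorine atoms stay on it, so the ring holds a dichlorinated carbon. C6 keeps its hydrogen and C7 keeps its methylene group, and the cyano group remains on that methylene group, outside the ring. The double bond of the ring lies between C6 and C7, opposite the dichlorinated carbon.

The two forming bonds start from the same atom, C2, and end on two alkyne carbons with different groups. The drawings give the two ends of the step and leave open the structure between them. How far have C2-C6 and C2-C7 come at the saddle point of this step?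

At B3LYP-D3(BJ)/def2-SVP in the gas phase: electronic energies, counted from the complex of the two partners; a bond's progress is the share made of its change in Wiberg bond order between the path's two ends. The barrier comes to 3.8 kcal/mol, the reaction energy to -67.0 kcal/mol. At the saddle point C2-C6 measures 2.64 Å (bond order 0.26) and C2-C7 measures 2.13 Å (bond order 0.30). 26%: so far, on the mean, the two forming bonds have come at the saddle point; over 45 steps of the class, computed alike, the median is 26%, and the middle eight tenths run from 18% to 31%: this step lies inside that span. These steps split at their median reaction energy, -66.8 kcal/mol: the more downhill half has its saddle points at a median of 26%, the other half at 24%: in this class the two halves do not part clearly; this step is of the more downhill half. Three classes computed alike, in the order of their median reaction energies, each with that median and with the median of how far the bonds have come at its saddle points: this step's class, 45 steps: -66.8 kcal/mol, 26%; a 6 pi electrocyclic ring closure, 174 steps: -22.7 kcal/mol, 40%; a Chugaev elimination, 42 steps: +2.6 kcal/mol, 45%.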